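Two bonds have to be made in `COC(=O)C[C:9]#[N+:7][S-:5].C/[N:8]=[CH:1]/CC(F)(F)F>>COC(=O)C[C:9]1=[N:7][S:5][C@@H:1](CC(F)(F)F)[N:8]1C`: C9-N8 and S5-C1. The two molecules join into one, and no atom leaves. C9-N7 is drawn as a triple bond on the left and as a double bond on the right, and N8-C1 drops to a single bond. As drawn, from left to right, this step is a 1,3-dipolar cycloaddition of a nitrile sulfide to an imine.

Partner A is `COC(=O)C[C:9]#[N+:7][S-:5]`, which bears S5, N7 and C9, and partner B is `C/[N:8]=[CH:1]/CC(F)(F)F`, which bears C1 and N8. C9 carries a methylene group with the ester group on it. C1 carries a hydrogen and a methylene group capped by a trifluoromethyl group, and N8 carries a methyl group. The product drawn on the right holds a five-membered ring.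

The drawing leaves several questions open. How long are the C9-N8 and S5-C1 contacts at the saddle point, and how far has each bond come there? Which pairing of frontier orbitals lies closer in energy? What does it cost to bend partner A and partner B into their shapes at the saddle point? How high is the barrier, and where does the step end?

The optimised saddle point has a single imaginary frequency of 286i cm-1. Its geometry has C9-N8 at 2.07 Å and S5-C1 at 2.87 Å at the transition state. The product end of the path has a C9-N8 distance of 1.39 Å at the product end of the path and an S5-C1 distance of 1.86 Å.

To follow how far each bond has changed, a convention is needed: the charges are IAO charges and the bond orders are of Wiberg's kind, in the IAO basis, at B3LYP-D3(BJ)/def2-SVP. The bond order of S5-C1 at the transition state, 0.19, is smaller than that of C9-N8, 0.29. Measured against the product, C9-N8 has covered 25% of the way to its product bond order at the transition state, and S5-C1 has covered 19% of the way to its product bond order. The two multiple bonds of the partners show a C9-N7 bond order of 2.22 and an N8-C1 bond order of 1.72. On average the two forming bonds stand at 22% of their change in bond order, and the transition state is early.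

The orbitals come next, and they pair the two partners in two ways. The gap from the HOMO of partner B to the LUMO of partner A at B3LYP-D3(BJ)/def2-SVP, 6.7 eV, is larger than the gap from the HOMO of partner A to the LUMO of partner B at B3LYP-D3(BJ)/def2-SVP, 5.3 eV.

The energies follow. Here the level is ωB97M-V/def2-TZVP//B3LYP-D3(BJ)/def2-SVP in the gas phase, energies are told in free energy (low modes after Grimme, 1 M) and a barrier is measured from the complex of the two partners, save where something else is named. Bending each partner into its saddle-point shape has a price: the electronic distortion energy of partner B at B3LYP-D3(BJ)/def2-SVP in the gas phase, 4.9 kcal/mol, is smaller than that of partner A, 14.8 kcal/mol. Set against this cost stands an electronic interaction energy of -26.2 kcal/mol between the two distorted partners at the transition state at B3LYP-D3(BJ)/def2-SVP in the gas phase.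

That leaves the height of the climb. In the calculation, the barrier in free energy (low modes after Grimme, 1 M) above the complex of the two partners in the gas phase, always with the saddle point and the minima on both sides as optimised at B3LYP-D3(BJ)/def2-SVP, comes to 9.4 kcal/mol at B3LYP-D3(BJ)/def2-SVP, 11.9 kcal/mol at M06-2X/6-31G(d), 12.6 kcal/mol at M06-2X/def2-TZVP, 12.0 kcal/mol at ωB97X-D/6-311+G(d,p) and 11.1 kcal/mol at ωB97M-V/def2-TZVP. For the end of the step, the computed path has a -33.2 kcal/mol reaction energy at ωB97M-V/def2-TZVP//B3LYP-D3(BJ)/def2-SVP in the gas phase, in free energy (low modes after Grimme, 1 M), between the minima at the two ends of the path.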